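What changes, and between which atoms, when this sulfenate becomes the product on the right?

Start with the groups that sit on the reacting atoms in the drawing: `C[S:8][O:4][C@H:3](c1cccnc1)[C:2]#[CH:7]>>C[S@:8]([CH:7]=[C:2]=[CH:3]c1cccnc1)=[O:4]`.

As drawn, from left to right, this step is a [2,3]-sigmatropic rearrangement of a propargylic sulfenate to an allenyl sulfoxide.

On the left, S8 carries a methyl group and is bonded to O4, and it has no bond to any carbon of the chain. O4 links S8 to C3. C3 bears one hydrogen, the pyridine ring, O4 and C2, and it is a stereocentre as drawn. The pyridine ring is joined to C3 through a ring carbon that has one further ring carbon between it and the ring nitrogen. C2 and C7 make up the alkyne: C7 is its terminal carbon and bears one hydrogen, and C2 bears no hydrogen and is bonded to C3.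

Five bonds change in this step. Two of them are made or lost outright: C7-S8 forms and C3-O4 breaks. The other three stay in place and change their order as drawn: C2-C3 rises to a double bond, O4-S8 rises to a double bond, and C7-C2 drops from a triple to a double bond. At the saddle point, C7, C2, C3, O4 and S8 form a ring of five atoms.

New in the product is the allene, with C2 as its middle carbon, and a sulfoxide group on its end carbon C7. S8 now bears the methyl group, O4 and C7, and it is the stereocentre as drawn.

Both barriers count from the reactant at its lowest located minimum, at B3LYP-D3(BJ)/def2-SVP in the gas phase, with geometries and harmonic frequencies of that level; in this class one molecule passes through the saddle point. Added here is the change in zero-point energy, the energy that a molecule's vibrations keep even at absolute zero. A correction of -1.4 kcal/mol leads from 17.9 kcal/mol in electronic energy to 16.5 kcal/mol with zero-point energy. In the 66 reactions counted for this class the median correction is -1.5 kcal/mol, four in five from -1.8 kcal/mol to -1.3 kcal/mol. What to try on a further reaction of the class: take off 1.5 kcal/mol, allow a margin of 0.3 kcal/mol; at least four cases in five stayed inside that. What the median correction gives here, 16.4 kcal/mol, misses the computed 16.5 kcal/mol by 0.1 kcal/mol: inside the margin.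

How often such an estimate holds was counted on some computed cases of the class; for further cases it may hold less often.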